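`C=CC[N+:8](=[CH2:7])[O-:3].FC(F)(F)[C:2]#[C:9]C(F)(F)F`

Notes to self on one ring closure run with four groups on nitrogen. Two bonds have to form: C7-C2 and O3-C9. C7-N8 drops to a single bond, and C2-C9 drops from the triple bond as drawn to a double bond. Here is the allyl member with every reacting atom labelled: `C=CC[N+:8](=[CH2:7])[O-:3].FC(F)(F)[C:2]#[C:9]C(F)(F)F>>C=CC[N:8]1[CH2:7][C:2](C(F)(F)F)=[C:9](C(F)(F)F)[O:3]1`. On one partner, N8 carries C7 as a methylene end and O3 as the oxygen with the negative formal charge, while N8 itself has the positive one. On the other partner, `FC(F)(F)[C:2]#[C:9]C(F)(F)F`, C2 and C9 are the two carbons of the triple bond, and each bears a trifluoromethyl group. C7 bonds to C2 and O3 bonds to C9, so C7, N8, O3, C9 and C2 make a ring of five atoms at the transition state. The formal charges are gone in the drawn product. All of this is shared by the four members, and the triple-bond partner is the same molecule throughout.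

What differs is the group on N8 and nothing else. The members are allyl, `C=CC[N+:8](=[CH2:7])[O-:3]`; phenyl, `[CH2:7]=[N+:8]([O-:3])c1ccccc1`; cyclopropyl, `[CH2:7]=[N+:8]([O-:3])C1CC1`; and ethyl, `[CH2:7]=[N+:8]([O-:3])CC`. The group is outside the reacting ring, but its attached carbon sits directly on N8, two bonds from C7 and two bonds from O3.

There are two ways to sort them, both from the drawings. By the attached carbon: allyl and ethyl reach N8 through a methylene carbon, phenyl and cyclopropyl through a ring carbon. The phenyl ring has six atoms, the cyclopropyl ring three. By what the group contains: allyl and phenyl carry unsaturated carbon, ethyl and cyclopropyl carry saturated carbon alone.

Open questions for this series. How high is the barrier in each member? Do the two new bonds come on evenly? Which other quantity changes from member to member along with the barrier?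

Energies now. The level is ωB97M-V/def2-TZVP//B3LYP-D3(BJ)/def2-SVP in the gas phase and the energies are given in electronic energy, unless something else is named; a barrier is counted from the complex of the two partners. For the two members with unsaturated carbon in the group, the barrier in electronic energy above the complex of the two partners at ωB97M-V/def2-TZVP//B3LYP-D3(BJ)/def2-SVP in the gas phase for the allyl member, 7.9 kcal/mol, is higher than that for the phenyl member, 6.5 kcal/mol. For the two members with saturated carbon alone, the barrier in electronic energy above the complex of the two partners at ωB97M-V/def2-TZVP//B3LYP-D3(BJ)/def2-SVP in the gas phase for the cyclopropyl member, 9.2 kcal/mol, and that for the ethyl member, 8.4 kcal/mol, are about the same. Measured across the members, the calculation has a range of 2.7 kcal/mol between the lowest and the highest value of the barrier in electronic energy above the complex of the two partners at ωB97M-V/def2-TZVP//B3LYP-D3(BJ)/def2-SVP in the gas phase in the series.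

Next, the two new bonds. Does one of them come on ahead of the other in any member? The charges are IAO charges and the bond orders are of Wiberg's kind, in the IAO basis, at B3LYP-D3(BJ)/def2-SVP. The transition state is early in all four members. C7-C2 and O3-C9 are about equally far along at the transition state of the allyl member, and C7-C2 and O3-C9 are about equally far along at the transition state of the ethyl member. At the transition state of the phenyl member, C7-C2 and O3-C9 are about equally far along, and C7-C2 and O3-C9 are about equally far along at the transition state of the cyclopropyl member.

What do the two carbons of the triple bond carry at the saddle point? Take C2, the carbon that bonds to C7. For the two groups attached through a methylene carbon, the calculation has -0.14 e on C2 at the transition state of the allyl member and -0.14 e on C2 at the transition state of the ethyl member. For the two attached through a ring carbon, the values are -0.12 e on C2 at the transition state of the phenyl member and -0.12 e on C2 at the transition state of the cyclopropyl member. Then C9, the carbon that bonds to O3. The methylene pair comes out with 0.00 e on C9 at the transition state of the allyl member and -0.01 e on C9 at the transition state of the ethyl member. The ring-carbon pair comes out with -0.02 e on C9 at the transition state of the phenyl member and -0.02 e on C9 at the transition state of the cyclopropyl member.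

Now the other end of the path, the closed ring in each member. In rising order of the reaction energy in electronic energy between the minima at the two ends of the path at ωB97M-V/def2-TZVP//B3LYP-D3(BJ)/def2-SVP in the gas phase: the phenyl member, -54.1 kcal/mol, and the allyl member, -53.3 kcal/mol, about the same; the ethyl member, -51.6 kcal/mol; the cyclopropyl member, -49.5 kcal/mol. Does the reaction energy go along with the barrier here? Among the four members, in every pair that differs in both, the lower barrier in electronic energy above the complex of the two partners at ωB97M-V/def2-TZVP//B3LYP-D3(BJ)/def2-SVP in the gas phase goes with the lower reaction energy between the minima at the two ends of the path; in one further pair the barrier differs though the reaction energy does not.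

Now the two new distances at the saddle point, member by member. The optimised structures have 2.27 Å for C7-C2 and 2.07 Å for O3-C9 at the transition state of the allyl member, and 2.29 Å for C7-C2 and 2.12 Å for O3-C9 at the transition state of the phenyl member. The other two members have 2.21 Å for C7-C2 and 2.09 Å for O3-C9 at the transition state of the cyclopropyl member, and 2.25 Å for C7-C2 and 2.06 Å for O3-C9 at the transition state of the ethyl member. Does the C7-C2 distance go along with the barrier here? Among the four members, in every pair that differs in both, the lower barrier in electronic energy above the complex of the two partners at ωB97M-V/def2-TZVP//B3LYP-D3(BJ)/def2-SVP in the gas phase goes with the longer C7-C2 distance at the transition state; in one further pair the barrier differs though that distance does not.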